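On seeing `C1C(CC1)[C@](O)(c1ccccc1)C(CCC#CC[N:3](CCC[CH2:1][Br:6])CC)=O>>C(C[N+:3]1(CC)CCC[CH2:1]1)#CCCC(=O)[C@](C1CCC1)(c1ccccc1)O.[Br-:6]`, the forecaster reasoned that the lone pair on N3 should attack C1 from the far side of the carbon-bromine bond. What happens here is a displacement of bromide by an amine of the same chain, which closes a ring. N3 bears an ethyl group, the four-carbon chain that ends in C1 and Br6, and a long arm with an alkyne, a ketone, a hydroxyl group, a phenyl ring and a cyclobutane ring. Two bonds change: N3-C1 forms and C1-Br6 breaks. The product as drawn holds a five-membered ring. It is a cation, paired with bromide.

The forecaster reasoned that a cation and an anion must grow out of neutral groups with nothing around to ease that separation of charge. It expected the carbon-bromine bond to need a good stretch before the ionic attraction paid back. The forecaster thought that the primary carbon C1 should help. It judged the nitrogen a fairly good nucleophile with its alkyl groups, though it expected the alkyne arm to pull a little electron density away. The forecaster argued that the short tether would bend the line of attack and add some cost. It thought the hydroxyl group or the aryl and carbonyl regions might fold toward the departing bromide and help, though the reactant might gain from such folding too. The forecaster expected the forming nitrogen-carbon bond to be fairly short at the saddle point, and it reasoned that the tether would favour a close approach. The forecaster weighed all this and guessed one figure for the barrier and one for each changing bond.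

The origin of both energies and geometries is the neural network potential OrbMol v2. Counting starts at the minimum on the reactant side, with gas-phase electronic energy, unless said otherwise. The first question for any chemist is the height of the climb, and the calculation returns a barrier of 21.9 kcal/mol. The blind guess of 24.0 kcal/mol for the barrier lay 2.1 kcal/mol too high. The step as a whole comes with a reaction energy of 6.7 kcal/mol between the two end minima, with the products together as an ion pair. The path started from one starting conformer.

Next comes the bond that breaks. The reactant has a C1-Br6 distance of 1.96 Å at the path's start. The saddle point shows a C1-Br6 distance of 2.51 Å at the saddle. The guess of 2.57 Å for C1-Br6 was 0.06 Å too long. The Wiberg bond orders stem from GFN2-xTB. The same structure carries C1-Br6 with a bond order of 0.54 in the transition structure and N3-C1 with a bond order of 0.34.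

That leaves the new bond. The optimised product has N3-C1 at 1.54 Å at the path's product end. The saddle point has N3-C1 of length 2.03 Å in the transition structure. The forecast of 2.05 Å for N3-C1 proved 0.02 Å too long. The potential stands in for ωB97M-V with def2-TZVPD. The uphill reaction energy belongs to the gas phase. A polar solvent stabilises the ammonium and bromide ions, and there such a ring closure runs downhill.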